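Which bonds have to be made and broken in `C/[C:8]([CH3:4])=[C:9](\c1ccccc1)[CH:5]=[O:1]>>C[C:8](=[CH2:4])/[C:9](c1ccccc1)=[CH:5]\[OH:1]`? The bond H4-O1 forms and the bond H4-C4 breaks.

As drawn, from left to right, this step is a [1,5] sigmatropic shift of hydrogen from a methyl group, cis to the carbonyl group, to the oxygen of an enone or enal, giving a dienol.

What is the molecule on the left? It is an enal. C5 is the aldehyde carbon, bearing one hydrogen, double-bonded to O1 and joined to C9. C9 carries a phenyl group and is double-bonded to C8. C8 carries two methyl groups, and the one built on C4 holds H4.

What links the two ends of the shift? The chain C4, C8, C9, C5, O1 joins the carbon that gives up H4 to the oxygen that takes it.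

What happens to the bonds along that chain? C4-C8 rises to a double bond, and C8-C9 drops to a single bond. C9-C5 rises to a double bond, and C5-O1 drops to a single bond.

What is the molecule on the right? It is a dienol. C4 is a methylene end, and O1 with H4 forms a hydroxyl group on C5.

All barriers rest on electronic energies from B3LYP-D3(BJ)/def2-SVP; the geometries are those optimised in the gas phase, and a solvent model enters by single-point energies on them; as its zero a barrier has the reactant at its lowest located minimum.

The barrier of this step is 25.6 kcal/mol in the gas phase, 26.3 kcal/mol in a conductor-like polarizable continuum model of acetonitrile, a shift of +0.7 kcal/mol with the change of medium.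

Taking the 169 counted steps of the class together, the shifts centre on a median of +1.1 kcal/mol, with eight of ten inside +0.7 kcal/mol to +1.5 kcal/mol; this step belongs to those counted and lies at the lower edge of that span.

As for a further step of this class, the class's rule gives that step's barrier in the conductor-like model of acetonitrile as the one in the gas phase plus 1.1 kcal/mol, plus or minus 0.4 kcal/mol, the span's greatest distance from the median; the margin tells how well the one medium's barrier can stand in for the other's, nothing on the continuum model's accuracy.

With this step's own numbers the rule reads 25.6 kcal/mol plus 1.1 kcal/mol, or 26.7 kcal/mol, and the calculation in the conductor-like model of acetonitrile has 26.3 kcal/mol, a distance of 0.4 kcal/mol, inside the margin; with nothing added the gap would be 0.7 kcal/mol.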